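`C=C[C:2]#[N+:7][O-:4].COB(OC)[C:5]#[CH:6]`

Start with a ring of five atoms and grant nothing else yet: C2, N7 and O4 belong to one partner, C5 and C6 to the other. The step as drawn is `C=C[C:2]#[N+:7][O-:4].COB(OC)[C:5]#[CH:6]>>C=C[c:2]1[n:7][o:4][c:5](B(OC)OC)[cH:6]1`. As drawn, from left to right, this step is a 1,3-dipolar cycloaddition of a nitrile oxide to an alkyne.

Check the left side atom by atom. C2 carries a vinyl group and is triple-bonded to N7. N7 bears a formal positive charge and is joined to O4, which bears a formal negative charge. In the other partner, C5 is triple-bonded to C6. C5 carries the boron atom with its two methoxy groups, and C6 carries a hydrogen. Now the right side. The same five atoms stand in one ring, in the order C2, N7, O4, C5, C6, so N7 sits between C2 and O4. C2 keeps its vinyl group, C5 keeps the boron atom, and C6 keeps its hydrogen. Two bonds form to close the ring: C2-C6 and O4-C5.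

Nothing beyond this can be read off the drawing, and every further claim needs its terms spelled out. For the energies: unless something else is named, an energy here is an electronic energy at B3LYP-D3(BJ)/def2-SVP in the gas phase and a barrier is counted from the complex of the two partners. And for the bonds: the bond orders are of Wiberg's kind, in the IAO basis and the charges are IAO charges.

Now to the atoms of the two new bonds, C2 and C6, O4 and C5. How far apart are they at a point near the start of the stretch, and what does that point cost? The point at 3% of the stretch of the path in which the bonds change has an electronic energy at B3LYP-D3(BJ)/def2-SVP in the gas phase of 11.9 kcal/mol above the complex of the two partners, with 2.42 Å for C2-C6 (bond order 0.10), 2.67 Å for O4-C5 (0.05).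

Where, then, does the transition state lie? The transition state is reached at 20% of the stretch of the path in which the bonds change. And how far have the bond changes come there? Judged by how far the bond changes have come at the transition state, 18% on average (under 40% early, over 60% late), the transition state is early; the per cent of the stretch says where it lies on the way, which is another measure. How high is it? The calculation gives a barrier of 15.2 kcal/mol at B3LYP-D3(BJ)/def2-SVP in the gas phase, in electronic energy, above the complex of the two partners. Beside it stands a barrier of 18.5 kcal/mol at ωB97M-V/def2-TZVP//B3LYP-D3(BJ)/def2-SVP in the gas phase, in electronic energy, above the complex of the two partners.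

The path runs in one stage. Do C2-C6 and O4-C5 then change in step, or does one trail the other? Along the path O4-C5 lags behind C2-C6. At what point of the stretch does each of them reach the middle of its change? C2-C6 reaches half of its change at 37% of the stretch of the path in which the bonds change, while O4-C5 reaches half of its change at 62% of that stretch.

Back to C2-C6 and O4-C5, the two bonds this account has been testing. What do their lengths and bond orders come to at the far side of the stretch? The point at 99% of the stretch of the path in which the bonds change has an electronic energy at B3LYP-D3(BJ)/def2-SVP in the gas phase of 55.5 kcal/mol below the complex of the two partners, with 1.45 Å for C2-C6 (bond order 1.19), 1.45 Å for O4-C5 (1.04). The path goes on beyond the point at 99% of that stretch: the energy there is still 13.2 kcal/mol above the minimum at the product end of the path. The computed step has a reaction energy of -68.7 kcal/mol at B3LYP-D3(BJ)/def2-SVP in the gas phase, in electronic energy, between the minima at the two ends of the path.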